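`COC(=O)[C:2]1=[CH:6][C@@H:7]2[C:8](=O)[O:11][C@H:9]1[C:3](c1ncco1)=[CH:10]2`

Keep your eye on two bonds, C7-C8 and C9-O11, as you read this reaction: `COC(=O)[C:2]1=[CH:6][C@@H:7]2[C:8](=O)[O:11][C@H:9]1[C:3](c1ncco1)=[CH:10]2>>COC(=O)[c:2]1[cH:6][cH:7][cH:10][c:3](-c2ncco2)[cH:9]1.O=[C:8]=[O:11]`. As drawn, from left to right, this step is a retro-Diels-Alder loss of carbon dioxide from the bicyclic adduct of a 2-pyrone and an alkyne.

What is your reactant? It is built on a six-membered carbon ring running C2, C6, C7, C10, C3, C9, with a bridge from C7 to C9 made of the carbonyl carbon C8 and the oxygen O11. The carbon ring has two drawn double bonds, C2-C6 and C3-C10. What sits on them? C2 carries a methyl ester group, C3 carries an oxazole ring, attached through the oxazole carbon between its nitrogen and oxygen, and C6 and C10 carry one hydrogen each. C7 and C9 are the two stereocentres of the reactant, each with one hydrogen, and C9 is bonded to both substituted carbons, C2 and C3.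

Now the product side, which holds two molecules. Which bonds are gone? C7-C8 breaks and C9-O11 breaks. Which bonds are new? As drawn, no new bond joins two atoms that were apart. The small molecule is carbon dioxide, made of C8, its carbonyl oxygen and O11, and there C8-O11 gains double-bond character. The large molecule is a benzene ring carrying the methyl ester group on C2 and the oxazole ring on C3, with the two groups meta to each other across C9. In that ring, C6-C7, C7-C10, C2-C9 and C3-C9 gain double-bond character.

Each reaction energy is taken between the separate, relaxed molecules of the two sides; the two levels differ in how the energy is computed, not in the structures: the geometries are those of B3LYP-D3(BJ)/def2-SVP; the comparison is of electronic energies in the gas phase. For this step the calculation gives a reaction energy of -46.8 kcal/mol at M06-2X/def2-TZVP and of -43.9 kcal/mol at ωB97M-V/def2-TZVP, a shift of +2.9 kcal/mol. In this class, with 367 steps counted, the median shift is +2.7 kcal/mol, with eight of ten between +2.4 kcal/mol and +3.2 kcal/mol; this step, one of those counted, lies inside that span. On a further step of the class, the class's rule gives that step's reaction energy at ωB97M-V/def2-TZVP as the one at M06-2X/def2-TZVP plus 2.7 kcal/mol, usually to within 0.5 kcal/mol, as far as that span reaches from the median; such a margin covers the move from one level to the other and says nothing of the error left at the second. This step by the rule: -46.8 kcal/mol plus 2.7 kcal/mol comes to -44.1 kcal/mol, against -43.9 kcal/mol at ωB97M-V/def2-TZVP; the difference, 0.2 kcal/mol, is inside the margin.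

How often such an estimate holds was counted on some computed cases of the class; for further cases it may hold less often.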